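Two bonds have to be made in `CC(=O)[CH:8]=[N+:9]=[N-:2].CN(c1ccccc1)[C:5]#[N:6]>>CC(=O)[C@H:8]1[N:9]=[N:2][N:6]=[C:5]1N(C)c1ccccc1`: C8-C5 and N2-N6. No bond is lost outright as drawn: C8-N9 drops to a single bond, and C5-N6 goes from a triple to a double bond. As drawn, from left to right, this step is a 1,3-dipolar cycloaddition of a diazo compound to a cyano group. Let us name the two molecules: partner A is `CC(=O)[CH:8]=[N+:9]=[N-:2]`, which bears N2, C8 and N9, and partner B is `CN([C:5]#[N:6])c1ccccc1`, which bears C5 and N6.

Now let us read the substituents off the board. C8 carries a hydrogen and the acetyl group. N2 is the terminal nitrogen of the diazo unit. C5 and N6 are the carbon and nitrogen of the cyano group, and C5 also carries the amine nitrogen with its methyl and phenyl groups. In the product, C8, N9, N2, N6 and C5 make up a five-membered ring.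

That leaves us with some open questions. What does the saddle point look like? Which partner gives electrons to which? What does it cost to bend each partner into shape? How high is the climb, and where does the step end?

We start with the geometry. The optimised saddle point has lengths of 2.02 Å for C8-C5 and 2.16 Å for N2-N6 at the transition state, and the reacting atoms form a ring of five atoms. The carbonyl group on C8 is s-trans there, with its oxygen on the side of its bond to C8 away from the double bond C8-N9. To compare, the new bonds in the finished ring have a C8-C5 distance of 1.51 Å at the product end of the path and an N2-N6 distance of 1.40 Å.

How far has each bond travelled? By bond order is meant the Wiberg bond order in the IAO basis, by charge the IAO charge, at B3LYP-D3(BJ)/def2-SVP. The new bonds appear as C8-C5 with a bond order of 0.43 at the transition state and N2-N6 with a bond order of 0.34. Of the bonds already present, we read C8-N9 with a bond order of 1.15, C5-N6 with a bond order of 2.30 and N9-N2 with a bond order of 2.34. C8-C5 stands at 44% of its change in bond order, and N2-N6 stands at 30% of its change in bond order. On average the two forming bonds stand at 37% of their change in bond order, with a synchronicity of 0.81 at the transition state. Where does that leave the saddle point between the two ends? The path has a single stage, and this is an early transition state.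

Next we turn to the electrons. Counting charge by molecule, partner A has given up 0.15 e of charge at the transition state, and partner B has taken up 0.15 e of charge at the transition state. On partner A we compare N2 with a charge of -0.09 e at the reactant end of the path and N2 with a charge of 0.02 e at the transition state. On partner B we set N6 with a charge of -0.30 e at the reactant end of the path beside N6 with a charge of -0.36 e at the transition state. And the frontier orbitals? The gap from the HOMO of partner A to the LUMO of partner B at B3LYP-D3(BJ)/def2-SVP, 6.3 eV, is larger than the gap from the HOMO of partner B to the LUMO of partner A at B3LYP-D3(BJ)/def2-SVP, 4.1 eV.

Now for the energies. Here the level is ωB97M-V/def2-TZVP//B3LYP-D3(BJ)/def2-SVP in the gas phase, energies are told in electronic energy and a barrier is measured from the complex of the two partners, save where something else is named. What does the bending cost? The electronic distortion energy of partner B at B3LYP-D3(BJ)/def2-SVP in the gas phase, 18.4 kcal/mol, is smaller than that of partner A, 27.3 kcal/mol. Against that bill, the calculation finds an electronic interaction energy of -23.3 kcal/mol between the two distorted partners at the transition state at B3LYP-D3(BJ)/def2-SVP in the gas phase.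

How high is the climb? The computed saddle point stands at a barrier of 35.7 kcal/mol in electronic energy above the complex of the two partners at ωB97M-V/def2-TZVP//B3LYP-D3(BJ)/def2-SVP in the gas phase.

And where does the step end? The computed path closes with a reaction energy of -7.1 kcal/mol in electronic energy between the minima at the two ends of the path at ωB97M-V/def2-TZVP//B3LYP-D3(BJ)/def2-SVP in the gas phase.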